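`COC[N:9]=[N+:1]=[N-:8].c1coc(C[C:6]#[CH:5])n1`

Start with the drawing. N9 and N8 are the two ends of the azide, with N1 between them. N9 carries a methoxymethyl group and N8 carries no group. On the alkyne, C5 bears only its hydrogen, and C6 bears a methylene group linked to the carbon between oxygen and nitrogen of an oxazole ring. The step as drawn is `COC[N:9]=[N+:1]=[N-:8].c1coc(C[C:6]#[CH:5])n1>>COC[n:9]1[n:1][n:8][cH:5][c:6]1Cc1ncco1`. N9-C6 and N8-C5 are the two new bonds. The product has a five-membered ring of three nitrogens and two carbons.

As drawn, from left to right, this step is a 1,3-dipolar cycloaddition of an azide to an alkyne.

The saddle point and the minima on both sides were optimised at B3LYP-D3(BJ)/def2-SVP, and every other level here is a single point on those geometries. How high is the saddle point at the geometry's own level? What number stands at each of the other levels, and how far is each from the first?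

For these notes, energies are given in electronic energy at B3LYP-D3(BJ)/def2-SVP in the gas phase and a barrier is counted from the separated molecules, unless something else is named. The calculation gives a barrier of 10.5 kcal/mol above the separated molecules, in electronic energy at B3LYP-D3(BJ)/def2-SVP in the gas phase. A single point with another basis set brings a barrier of 9.3 kcal/mol above the separated molecules, in electronic energy at B3LYP-D3(BJ)/6-31G(d)//B3LYP-D3(BJ)/def2-SVP in the gas phase. With the dispersion term switched off, the same geometries bring a barrier of 19.3 kcal/mol above the separated molecules, in electronic energy at B3LYP/def2-SVP//B3LYP-D3(BJ)/def2-SVP in the gas phase. Switched off on the other basis set as well, the count is a barrier of 18.1 kcal/mol above the separated molecules, in electronic energy at B3LYP/6-31G(d)//B3LYP-D3(BJ)/def2-SVP in the gas phase. Two single points remain. One comes out at a barrier of 19.7 kcal/mol above the separated molecules, in electronic energy at M06-2X/def2-TZVP//B3LYP-D3(BJ)/def2-SVP in the gas phase. The remaining one has a barrier of 17.1 kcal/mol above the separated molecules, in electronic energy at ωB97M-V/def2-TZVP//B3LYP-D3(BJ)/def2-SVP in the gas phase.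

Now the reaction energies, in the same sequence of levels. The geometry's own level has a reaction energy that comes to -78.7 kcal/mol between the separate, relaxed molecules of the two sides, in electronic energy at B3LYP-D3(BJ)/def2-SVP in the gas phase. The change of basis set brings a reaction energy that comes to -79.5 kcal/mol between the separate, relaxed molecules of the two sides, in electronic energy at B3LYP-D3(BJ)/6-31G(d)//B3LYP-D3(BJ)/def2-SVP in the gas phase. With the dispersion term switched off, there is a reaction energy that comes to -71.4 kcal/mol between the separate, relaxed molecules of the two sides, in electronic energy at B3LYP/def2-SVP//B3LYP-D3(BJ)/def2-SVP in the gas phase. On the other basis set, that becomes a reaction energy that comes to -72.2 kcal/mol between the separate, relaxed molecules of the two sides, in electronic energy at B3LYP/6-31G(d)//B3LYP-D3(BJ)/def2-SVP in the gas phase. The two remaining single points have a reaction energy that comes to -73.3 kcal/mol between the separate, relaxed molecules of the two sides, in electronic energy at M06-2X/def2-TZVP//B3LYP-D3(BJ)/def2-SVP in the gas phase, and then a reaction energy that comes to -76.9 kcal/mol between the separate, relaxed molecules of the two sides, in electronic energy at ωB97M-V/def2-TZVP//B3LYP-D3(BJ)/def2-SVP in the gas phase.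

Now the shifts of the barrier, again in that sequence. For the change of basis set, set against B3LYP-D3(BJ)/def2-SVP, B3LYP-D3(BJ)/6-31G(d)//B3LYP-D3(BJ)/def2-SVP lowers the barrier, counted from the separated molecules, by 1.2 kcal/mol; both barriers are in electronic energy in the gas phase. On the dispersion term alone, at B3LYP-D3(BJ)/def2-SVP, in electronic energy, the D3(BJ) dispersion term lowers the barrier, counted from the separated molecules, by 8.8 kcal/mol. With the term switched off on the other basis set, set against B3LYP-D3(BJ)/def2-SVP, B3LYP/6-31G(d)//B3LYP-D3(BJ)/def2-SVP raises the barrier, counted from the separated molecules, by 7.6 kcal/mol; both barriers are in electronic energy in the gas phase. For the next single point, set against B3LYP-D3(BJ)/def2-SVP, M06-2X/def2-TZVP//B3LYP-D3(BJ)/def2-SVP raises the barrier, counted from the separated molecules, by 9.2 kcal/mol; both barriers are in electronic energy in the gas phase. Finally, set against B3LYP-D3(BJ)/def2-SVP, ωB97M-V/def2-TZVP//B3LYP-D3(BJ)/def2-SVP raises the barrier, counted from the separated molecules, by 6.6 kcal/mol; both barriers are in electronic energy in the gas phase.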